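`C/[N+:3]([CH2-:7])=[CH:5]\C.COCC[C:6]#[CH:4]`

Student: Can you take me along the path of this reaction, from the two molecules to the new ring?

Tutor: Start with the ring of five atoms in which the bonds change, C5, N3, C7, C4 and C6, and find them in the reaction as drawn: `C/[N+:3]([CH2-:7])=[CH:5]\C.COCC[C:6]#[CH:4]>>COCC[C:6]1=[CH:4][CH2:7][N:3](C)[C@H:5]1C`. As drawn, from left to right, this step is a 1,3-dipolar cycloaddition of an azomethine ylide to an alkyne.

Take the molecule on the left, `[CH2-:7]/[N+:3](C)=[CH:5]/C`, atom by atom. N3 carries a methyl group and a formal positive charge. It is joined to C7, a methylene end with a formal negative charge, and by a double bond to C5, which carries a methyl group and one hydrogen. The molecule on the right, `[CH:4]#[C:6]CCOC`, has a triple bond between C6 and C4. C4 is the terminal carbon and carries a hydrogen; C6 carries the chain that ends in the methoxy group.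

The product as drawn is `COCC[C:6]1=[CH:4][CH2:7][N:3](C)[C@H:5]1C`. The drawing asks for two new bonds: C5-C6 forms, and C7-C4 forms. That closes a ring of five atoms with N3 in it. C5-N3 drops to a single bond, and C6-C4 drops to a double bond. The methyl group on N3, the methyl group on C5 and the chain on C6 all stand outside that ring.

The numbers come next, and they need their terms. From here on, energies are given in electronic energy at B3LYP-D3(BJ)/def2-SVP in the gas phase and a barrier is counted from the complex of the two partners, unless something else is named; bond orders are Wiberg bond orders in the IAO basis.

Follow the reaction from the reactant end, with your eye on the gaps C5-C6 and C7-C4. 1% into the stretch of the path in which the bonds change, the electronic energy at B3LYP-D3(BJ)/def2-SVP in the gas phase stands at 1.0 kcal/mol above the complex of the two partners; C5-C6 is 2.79 Å long (bond order 0.08), C7-C4 is 2.79 Å long (0.09).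

How high is the barrier? The climb comes out as a barrier of 1.8 kcal/mol above the complex of the two partners, in electronic energy at B3LYP-D3(BJ)/def2-SVP in the gas phase, and beside it stands a barrier of 2.7 kcal/mol above the complex of the two partners, in electronic energy at ωB97M-V/def2-TZVP//B3LYP-D3(BJ)/def2-SVP in the gas phase.

Where does the transition state lie? 21% of the stretch of the path in which the bonds change lies before the transition state.

And how far have the two forming bonds changed there? At the transition state the two forming bonds stand, on average, at 15% of their change in bond order; under 40% counts as early and over 60% as late, so it is early; the per cent of the stretch measures something else, the place on the way. Along the path the bonds change in one stage.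

Then turn to C5-C6 and C7-C4 again. 49% into the stretch of the path in which the bonds change, the electronic energy at B3LYP-D3(BJ)/def2-SVP in the gas phase stands at 6.1 kcal/mol below the complex of the two partners; C5-C6 is 2.27 Å long (bond order 0.46), C7-C4 is 2.18 Å long (0.53). From the point at 49% of that stretch the energy has 71.9 kcal/mol yet to fall to the minimum at the product end of the path. The step has a reaction energy that comes to -78.0 kcal/mol between the minima at the two ends of the path, in electronic energy at B3LYP-D3(BJ)/def2-SVP in the gas phase.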